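`O=[C:3]1[CH:4]=[C:9](Cl)[C@@H:8]1Oc1ccccc1>>O=[C:3]=[CH:4]/[C:9](Cl)=[CH:8]/Oc1ccccc1`

`O=[C:3]1[CH:4]=[C:9](Cl)[C@H:8]1Cl>>O=[C:3]=[CH:4]/[C:9](Cl)=[CH:8]/Cl`

Read from left to right, both reactions drawn here are of one class: each is an electrocyclic ring opening of a cyclobutenone to a vinylketene.

The single change between the two structures is the group on C8: a phenoxy group in the phenoxy member, a chlorine atom in the chloro member. Everything else in the two drawings is identical, except that the reactants are drawn with opposite configurations at C8, which has no effect on the barriers. Each reactant is a cyclobutenone, a four-membered carbocycle with a ketone in the ring and one ring double bond. Going round the ring, C3 is the carbonyl carbon, C4 bears a hydrogen and is double-bonded to C9, C9 bears a chlorine in both members, and C8 bears a hydrogen and the varied group and is bonded to C3. In the phenoxy member, the oxygen of the group is bonded to C8 and to a benzene ring. In both reactions C3-C8 breaks, and no new bond forms. C3-C4 rises to a double bond, C9-C8 rises to a double bond, and C4-C9 drops to a single bond. The varied group sits directly on a reacting atom, the carbon that loses its bond to C3. Each product is an open chain: a ketene unit at C3 and C4, joined through C4 to C9, which keeps its chlorine and is double-bonded to C8, and C8 keeps its hydrogen and the varied group.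

The energies in both media rest on the geometries optimised in the gas phase; either member's barrier starts from the reactant at its lowest located minimum; all barriers here are electronic energies from one level, B3LYP-D3(BJ)/def2-SVP; gaps of 1.0 kcal/mol or less are left uncalled.

In the gas phase the calculation gives 19.9 kcal/mol for the phenoxy member and 20.9 kcal/mol for the chloro member: the two lie 1.0 kcal/mol apart, too close to call.

For the phenoxy member the barrier in a conductor-like polarizable continuum model of acetonitrile is 20.9 kcal/mol, for the chloro member it is 22.5 kcal/mol; the gap is 1.6 kcal/mol, and the lower barrier is the phenoxy member's.

Set against the gas phase, the conductor-like model of acetonitrile moves the phenoxy member's barrier by +1.0 kcal/mol and the chloro member's by +1.6 kcal/mol; taken as the chloro member's barrier less the phenoxy member's, the gap is +1.0 kcal/mol in the gas phase and +1.6 kcal/mol in the conductor-like model of acetonitrile, a move of 0.6 kcal/mol.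

Taking the counted pairs of the class together, 350 pairs of 307 reactions, by size, the median move is 1.4 kcal/mol for a barrier and 0.4 kcal/mol for a gap, and eight gaps of ten move by 0.7 kcal/mol or less; of the 237 pairs whose gap is called in the gas phase, the order is kept in the conductor-like model of acetonitrile by 213, turned round by none and too close to call for 24; this pair is among those counted.

With a further pair of the class in view, take the gap in the gas phase as the estimate of the gap in the conductor-like model of acetonitrile, usually to within 0.7 kcal/mol; against a gap's 0.4 kcal/mol, a barrier's own median move is 1.4 kcal/mol: twice as much or more; these numbers leave aside how near the continuum model comes to the truth.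

For this pair the gap's move is 0.6 kcal/mol: within the 0.7 kcal/mol of eight in ten; the order of the two is too close to call in the gas phase and called in the conductor-like model of acetonitrile, with the phenoxy member the lower.

How often such an estimate holds was counted on some computed cases of the class; for further cases it may hold less often.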